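`CC[N@H+:8]([O-:5])[CH2:1]N`

On the nitrogen N8 of the reactant sit an ethyl group and one hydrogen, and the methylene carbon C1 carries a primary amino group: `CC[N@H+:8]([O-:5])[CH2:1]N>>CC[NH:8][O:5][CH2:1]N`. A carbon-oxygen bond forms and a carbon-nitrogen bond breaks: this step and the other members of its class, steps that start from one molecule, taken from a public data set and computed anew, share this pattern of bonds. In the steps of one class the same bonds change and the same ones share an atom; the members have at most 10 non-hydrogen atoms.

The reactant is an open chain, a single molecule that is neutral overall and carries two formal charges on neighbouring atoms. N8 bears the plus charge, and O5, bonded to N8 alone, bears the minus charge. With four different substituents, namely hydrogen, the ethyl group, O5 and C1, N8 is a stereocentre, and the drawing specifies its configuration. C1 stands between two nitrogens, N8 and the amino nitrogen, and O5 is the sole oxygen in the molecule. Two bonds change in this step, and both end at C1. C1-N8 breaks, and C1-O5 forms, joining C1 to the oxygen that stands on N8 in the reactant. The product is an uncharged open chain in which O5 is a new bridge between N8 and C1. O5 bears two single bonds, N8 bears no formal charge, and C1 now holds one oxygen and one nitrogen.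

Gas phase, electronic energies, barriers from the minimum at the reactant end of the path; the geometries come from B3LYP-D3(BJ)/def2-SVP. +1.0 kcal/mol: by so much this step's barrier moves from B3LYP/def2-SVP, 49.4 kcal/mol, to B3LYP-D3(BJ)/def2-SVP, 50.4 kcal/mol. Among the 145 steps of its class computed alike the median move is +0.8 kcal/mol; between +0.2 kcal/mol and +1.2 kcal/mol lie eight of ten: this step lies inside that span. For a next step computed alike expect the barrier at B3LYP-D3(BJ)/def2-SVP within 0.6 kcal/mol of its barrier at B3LYP/def2-SVP plus the class's median: it held in eight of ten or more of these steps. Two distances for this step: 1.0 kcal/mol between its barriers at B3LYP/def2-SVP and at B3LYP-D3(BJ)/def2-SVP as they stand, 0.2 kcal/mol once the median is added (50.2 kcal/mol): the latter is within the allowance. The 145 steps counted include this step.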